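`C[Si](C)(C)C[C:5](=O)[O:8]/[CH:9]=[CH:2]\[CH:4]=[N:6]\C`

Notes for later. One change only: the group on C5 is (trimethylsilyl)methyl in `C/[N:6]=[CH:4]/[CH:2]=[CH:9]\[O:8][C:5](=O)C[Si](C)(C)C` and 4-nitrophenyl in `C/[N:6]=[CH:4]/[CH:2]=[CH:9]\[O:8][C:5](=O)c1ccc([N+](=O)[O-])cc1`. The rest of the two molecules is identical. C5 carries its carbonyl oxygen and O8; O8 sits on C9; the chain then runs through C2 and C4 to N6, which bears a methyl group. In this step N6-C5 forms and O8-C5 breaks, the C5 unit passing from the oxygen end of the chain to the nitrogen end. Along the chain, C9-O8 rises to a double bond and C4-C2 rises to a double bond, while N6-C4 drops to a single bond and C2-C9 drops to a single bond. The varied group is attached directly to C5, the atom that gains one bond and loses another.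

Questions to keep in view. What does swapping this group do to the barrier? How do the two transition states compare at C5, the atom bearing the group? Where does each member end up?

The level is ωB97M-V/def2-TZVP//B3LYP-D3(BJ)/def2-SVP in the gas phase and the energies are given in electronic energy, unless something else is named; a barrier is counted from the reactant at its lowest located minimum. In the calculation, going from the (trimethylsilyl)methyl member to the 4-nitrophenyl member lowers the barrier in electronic energy above the reactant at its lowest located minimum at ωB97M-V/def2-TZVP//B3LYP-D3(BJ)/def2-SVP in the gas phase by 4.0 kcal/mol, from 16.7 kcal/mol to 12.7 kcal/mol.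

Now the two transition states. The bond orders are of Wiberg's kind, in the IAO basis and the charges are IAO charges, at B3LYP-D3(BJ)/def2-SVP. The transition state is early in both members.

C5 holds both reacting bonds, and O8-C5 is the one already present in the reactant. How long has it become by the time the nitrogen is bonding to C5? In the optimised structures, O8-C5 at the transition state of the 4-nitrophenyl member, 1.52 Å, is shorter than that bond at the transition state of the (trimethylsilyl)methyl member, 1.58 Å.

Then the other partner of C5, the incoming N6. The two saddle points have N6-C5 at 1.86 Å and O8-C5 at 1.58 Å at the transition state of the (trimethylsilyl)methyl member and N6-C5 at 1.84 Å and O8-C5 at 1.52 Å at the transition state of the 4-nitrophenyl member. Setting the members side by side, the two members are about the same in the N6-C5 distance, the charge on N6, the charge on O8 and the charge on C5, all at the transition state.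

Now the far end of the step, with the C5 unit on N6 and an aldehyde end at C9. What does the calculation give for the two products against their reactants? The reaction energy in electronic energy between the separate, relaxed molecules of the two sides at ωB97M-V/def2-TZVP//B3LYP-D3(BJ)/def2-SVP in the gas phase for the (trimethylsilyl)methyl member, -3.3 kcal/mol, and that for the 4-nitrophenyl member, -3.6 kcal/mol, are about the same.

Finally, a second look at the pair of barriers: the barrier in electronic energy above the reactant at its lowest located minimum at B3LYP-D3(BJ)/def2-SVP in the gas phase for the (trimethylsilyl)methyl member, 13.7 kcal/mol, is higher than that for the 4-nitrophenyl member, 11.0 kcal/mol.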